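What is actually drawn here, before anyone argues about it? The reaction is `C=[C:8]=[CH:4][C:9](=[O:6])[OH:5]>>C=[C:8]([OH:5])[CH:4]=[C:9]=[O:6]`. On the left, C9 is the carbon of a carboxylic acid group: it carries the carbonyl oxygen O6 and the hydroxyl oxygen O5. Next to it stands C4, which bears one hydrogen and is joined by a double bond to C8. C8 is the central carbon of the allene, and a methylene end sits on its other side. On the right, O5 sits on C8 as a hydroxyl group, and C9 keeps only C4 and O6 as neighbours. The two carbons that hold O5 in turn are separated by the single atom C4.

What must change? O5-C8 forms and C9-O5 breaks. C4-C8 drops to a single bond, and C9-C4 rises to a double bond.

What can be argued from the structures alone? The forecaster pictured O5 bridging C9 and C8 in a costly four-membered arrangement with C4. The forecaster reasoned that the oxygen would overlap poorly with both carbons at once. It reasoned that C8 would be a weak electrophile and that the conjugation of the acid group with the allene would be given up. The forecaster argued that the product would be less stable than the reactant, so the step should be distinctly uphill. A step of that kind should have a late transition state resembling the product, with C9-O5 largely broken and O5-C8 largely formed at the same point. The forecaster expected the two bond changes to run together, since the migrating oxygen would keep partial bonding to both carbons throughout. It concluded that the shift should be a single concerted event in one stage, with no intermediate. The forecaster concluded that these costs should make the climb steep.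

So far this is argument from drawn lines, and each part of it needs a number. Four things have to be known: how high the top stands, where on the path it lies, whether the two bonds at O5 move as one, and how many stages the path has. Any height means something only against a stated yardstick. The level is B3LYP-D3(BJ)/def2-SVP in the gas phase and the energies are given in electronic energy, unless something else is named; a barrier is counted from the minimum at the reactant end of the path. A word on how far a bond has come needs its own yardstick too. Bond orders are Wiberg bond orders in the IAO basis.

Take the atoms around O5 and ask how they stand on the climb. The two lengths and bond orders are what to compare at the next stop.

25% into the stretch of the path in which the bonds change, the electronic energy at B3LYP-D3(BJ)/def2-SVP in the gas phase stands at 44.2 kcal/mol above the minimum at the reactant end of the path; O5-C8 is 1.95 Å long (bond order 0.26), C9-O5 is 1.50 Å long (0.82).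

Where is the top? The transition state lies at 37% of the stretch of the path in which the bonds change. The atoms of the ring there are O5, C8, C4 and C9, and O6 stays outside it.

How high does that top stand? The calculation gives a barrier in electronic energy above the minimum at the reactant end of the path at B3LYP-D3(BJ)/def2-SVP in the gas phase that comes to 48.8 kcal/mol. Is one functional's word enough? A second opinion comes as a barrier in electronic energy above the minimum at the reactant end of the path at ωB97M-V/def2-TZVP//B3LYP-D3(BJ)/def2-SVP in the gas phase that comes to 49.8 kcal/mol. The blind forecast of 50.0 kcal/mol for the barrier in electronic energy above the minimum at the reactant end of the path at B3LYP-D3(BJ)/def2-SVP in the gas phase came out 1.2 kcal/mol too high, which counts as a hit.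

Now the place of the top on the path. The blind forecast that the transition state would be late does not hold: judged by how far the bond changes have come, the transition state is central.

What do the same two bonds look like once the top lies behind? 50% into the stretch of the path in which the bonds change, the electronic energy at B3LYP-D3(BJ)/def2-SVP in the gas phase stands at 43.4 kcal/mol above the minimum at the reactant end of the path; O5-C8 is 1.67 Å long (bond order 0.71), C9-O5 is 1.66 Å long (0.53). The point at 50% of that stretch is not the path's end: its energy stands 38.1 kcal/mol above the minimum at the product end of the path. The step carries a reaction energy of 5.3 kcal/mol in electronic energy between the minima at the two ends of the path at B3LYP-D3(BJ)/def2-SVP in the gas phase.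

Do the two bonds at O5 change together or one after the other? O5-C8 reaches half of its change at 39% of the stretch of the path in which the bonds change, and C9-O5 reaches half of its change at 49% of that stretch. The blind forecast that the two bonds would change together along the path has the numbers leaning against it: they put O5-C8 ahead, though not by enough on every measure for a firm call.

One question remains: how many stages does the path have? The forecast that the path would run in one stage holds: along the path the bonds change in one stage.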